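Note to self, on this step: `CCC[C:5]#[N+:7][S-:4].O=C[CH:6]=[CH2:8]>>CCC[C:5]1=[N:7][S:4][CH2:8][C@H:6]1C=O`.

Start with the left side and what hangs on the reacting atoms. In `CCC[C:5]#[N+:7][S-:4]` a propyl group sits on C5, and C5 is drawn triple-bonded to N7. N7 carries S4 at the end of the chain. N7 bears the formal plus and S4 the formal minus, so the formal charges stand on neighbouring atoms. C5 and S4 are the two ends of this three-atom unit. The other partner, `[CH2:8]=[CH:6]C=O`, has a formyl group on C6, while C8 is the plain methylene end of the double bond. C6 and C8 are the two ends of that unit, and the formyl carbon next to C6 holds a carbon-oxygen double bond that is drawn the same on both sides of the arrow.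

Now the right side. The product `CCC[C:5]1=[N:7][S:4][CH2:8][C@H:6]1C=O` is a neutral five-membered ring of one sulfur, one nitrogen and three carbons, with no formal charges left. Walking round it: N7 is joined to S4, S4 to C8, C8 to C6, C6 to C5, and C5 back to N7 by a double bond. The propyl group stays on C5 and the formyl group stays on C6, so these two groups end up on neighbouring ring atoms. C8 is now a ring methylene between S4 and C6, and C6 is a stereocentre, drawn as one definite hand.

Reading the bonds off the drawings, C5-C6 forms and S4-C8 forms, which is end meeting end across the two partners. C6-C8 drops to a single bond. C5-N7 is drawn triple on the left and double on the right. All of this belongs to one step, through one saddle point, and its shape is s-trans.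

Each number in a solvent rests on single points at the gas-phase geometries, in electronic energy at B3LYP-D3(BJ)/def2-SVP, and is set against the gas phase; the barrier is counted from the complex of the two partners; up to 0.5 kcal/mol counts as about the same.

For this step the calculation gives a barrier of 8.0 kcal/mol in the gas phase.

Acetonitrile raises the barrier by 1.0 kcal/mol in the conductor-like model and raises it by 1.3 kcal/mol in SMD.

Toluene raises the barrier by 0.5 kcal/mol in the conductor-like model and raises it by 1.0 kcal/mol in SMD: the first counts as about the same as in the gas phase.

Between the two solvents in the conductor-like model the barrier differs by 0.5 kcal/mol, which counts as about the same.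

Charges are IAO charges.

As drawn, the labelled atoms are S4, N7 and C5 of the propyl-bearing partner and C6 and C8 of the formyl-bearing one, and at them C5-C6 and S4-C8 form, C5-N7 goes from triple to double and C6-C8 drops to a single bond.

At the transition state the labelled atoms bear 0.15 e more charge, signs aside, than at the reactant end of the path.

In every 100 steps computed alike whose labelled atoms bear over 0.10 e more charge, signs aside, at the transition state, acetonitrile in the conductor-like model lowers the barrier in 71, raises it in 9 and leaves it about the same in 20: this step belongs to the 9 with the higher barrier; in SMD acetonitrile raises this step's barrier.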